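In `C[C:5]1=[C:3](C(F)(F)F)[CH2:7][O:6][C:4](=O)[CH2:8]1>>C[C:5]([C:3](C(F)(F)F)=[CH2:7])=[CH2:8].O=[C:4]=[O:6]` the bonds that have to be broken are C8-C4 and C7-O6, and no bond forms between atoms that were apart in the reactant. The reactant is a six-membered ring, its atoms in the order C5, C3, C7, O6, C4, C8. C5 bears a methyl group, C3 bears the trifluoromethyl group, and these two atoms are joined by the one carbon-carbon double bond of the ring. C4 is the carbonyl carbon of a cyclic ester, with O6 as its ring oxygen. C7 and C8 are the two methylene carbons, each attached to one end of the double bond: C7 to C3, C8 to C5.

Cut C8-C4 and C7-O6 and the ring comes apart into two fragments. One holds C4, O6 and the carbonyl oxygen, and it leaves as carbon dioxide, `O=[C:4]=[O:6]`. The other is the four-carbon chain C8, C5, C3, C7, which is the diene `[CH2:8]=[C:5](C)[C:3](=[CH2:7])C(F)(F)F`. The remaining changes can be read from the valences. O6-C4 rises to a double bond. C8-C5 rises to a double bond, C3-C7 rises to a double bond, and C5-C3 drops to a single bond. The diene thus has its double bonds at the two ends of the chain, with the methyl group still on C5 and the trifluoromethyl group still on C3. No atom bears a formal charge in any of the three drawn structures. All of these changes belong to the same step, with one saddle point between the ring and the two products. The drawn structures give the atoms and bonds involved. How high does the step stand?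

Each number in a solvent rests on single points at the gas-phase geometries, in electronic energy at B3LYP-D3(BJ)/def2-SVP, and is set against the gas phase; the barrier is counted from the minimum at the reactant end of the path; up to 0.5 kcal/mol counts as about the same. For this step the calculation gives a barrier of 39.2 kcal/mol in the gas phase. The carbonyl oxygen on C4 lies outside the ring and stays bonded to C4 in `O=[C:4]=[O:6]`. Acetonitrile lowers the barrier by 1.4 kcal/mol in the conductor-like model and lowers it by 0.8 kcal/mol in SMD. The two bonds that break, C8-C4 and C7-O6, both lie in the ring, on either side of the O6-C4 bond. Toluene lowers the barrier by 0.7 kcal/mol in the conductor-like model and lowers it by 0.1 kcal/mol in SMD: the second counts as about the same as in the gas phase. Acetonitrile leaves the barrier 0.7 kcal/mol below where toluene leaves it, both in the conductor-like model. Charges are IAO charges. The labelled atoms are the ring atoms C3, C4, C5, C7, C8 and O6 as drawn in the reactant, and the bonds that change at them are C8-C4, C7-O6, C8-C5, C3-C7, O6-C4 and C5-C3. The labelled atoms bear 0.22 e more charge, whatever its sign, at the transition state than at the reactant end of the path. Of every 100 steps computed alike whose labelled atoms bear over 0.10 e more charge, signs aside, at the transition state, acetonitrile in the conductor-like model lowers the barrier in 64, leaves it about the same in 20 and raises it in 16: this step is one of the 64 with the lower barrier; in SMD acetonitrile lowers this step's barrier.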